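Which bonds change in `c1cc(C[S:9][O:3][CH2:6][C:8]#[CH:5])co1>>c1cc(C[S@:9]([CH:5]=[C:8]=[CH2:6])=[O:3])co1`, and how high is its barrier?

One bond has to be made, C5-S9, and one has to be broken, C6-O3.

As drawn, from left to right, this step is a [2,3]-sigmatropic rearrangement of a propargylic sulfenate to an allenyl sulfoxide.

Take the reactant, `[CH:5]#[C:8][CH2:6][O:3][S:9]Cc1ccoc1`, and read along its chain from the furan end. The furan ring carries a methylene group on a ring carbon that is not bonded to the ring oxygen. That methylene group is bonded to S9, a divalent sulfur with two neighbours. The second neighbour of S9 is O3, joined to it by a single bond. O3 in turn carries C6, a methylene carbon with two hydrogens. C6 is joined by a single bond to C8, and C8 is triple-bonded to C5, the terminal alkyne carbon, which bears one hydrogen.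

S9 and C5 are the two ends of this chain, and the new bond joins them. At the saddle point the reacting atoms S9, O3, C6, C8 and C5 form a ring of five atoms.

In the product, `[CH2:6]=[C:8]=[CH:5][S@:9](=[O:3])Cc1ccoc1`, C5 bears S9 and keeps its hydrogen. C5-C8 is drawn as a double bond in place of the triple bond, and C8-C6 rises to a double bond, which makes C5, C8 and C6 an allene with a terminal methylene end at C6. O3-S9 rises to a double bond, and O3 bears no carbon now. S9 carries O3, C5 and the furan-bearing methylene group, with its configuration drawn as a defined one. Beyond hydrogen, that methylene group is the one substituent on the reacting atoms, and the furan ring stays as drawn on both sides.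

Electronic energies in the gas phase, barriers from the reactant at its lowest located minimum; both levels on geometries from B3LYP-D3(BJ)/def2-SVP.

-3.5 kcal/mol: by so much this step's barrier moves from B3LYP/def2-SVP, 25.2 kcal/mol, to B3LYP-D3(BJ)/def2-SVP, 21.7 kcal/mol.

For that change the class's median is -2.3 kcal/mol over 42 steps computed alike; eight of ten lie between -4.0 kcal/mol and -0.5 kcal/mol; this step lies inside that span.

For a next step of this class computed alike: add the class's median to the barrier at B3LYP/def2-SVP and allow for 1.8 kcal/mol: in eight of ten or more of these steps the sum lay that near the barrier at B3LYP-D3(BJ)/def2-SVP.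

This step's own sum, 22.9 kcal/mol, misses its barrier at B3LYP-D3(BJ)/def2-SVP by 1.2 kcal/mol: within the allowance; without the median added the miss is 3.5 kcal/mol; this step is one of the 42 steps counted.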